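Bonds to make and break in `Clc1ccc([C:6]#[N+:3][S-:8])cc1.NC(=O)[CH:5]=[CH2:4]>>NC(=O)[C@@H:5]1[C:6](c2ccc(Cl)cc2)=[N:3][S:8][CH2:4]1`: the new bonds are C6-C5 and S8-C4, and no bond is cut outright. The step drawn here, read from left to right, is a 1,3-dipolar cycloaddition of a nitrile sulfide to an alkene.

Note to self, take the molecules one at a time. The nitrile sulfide is `[S-:8][N+:3]#[C:6]c1ccc(Cl)cc1`, a chain of three atoms, C6, N3 and S8, hung on a benzene ring. C6 carries that ring, N3 carries the formal plus charge, and S8 is the terminal atom with the formal minus charge. A chlorine sits on the ring carbon para to C6, outside the reacting atoms.

The alkene is `[CH2:4]=[CH:5]C(N)=O`, acrylamide, with no formal charges. C4 is its methylene end, with two hydrogens. C5 holds one hydrogen and the primary amide group, and the carbonyl carbon of that group is bonded straight to C5.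

Now the changes. The two ends of the three-atom chain are the atoms that meet the alkene: C6 bonds to C5, the carbon with the amide group, and S8 bonds to C4, the methylene end. C6-N3 is drawn triple on the left and double on the right. C5-C4 drops to a single bond. The nitrogen-sulfur link stays, and the chlorophenyl and amide groups are drawn unchanged on both sides.

What is new in `NC(=O)[C@H:5]1[CH2:4][S:8][N:3]=[C:6]1c1ccc(Cl)cc1` is a five-membered ring of one sulfur, one nitrogen and three carbons, drawn without formal charges. C6 now bears the chlorophenyl group as a ring member, and C5 is a stereocentre bearing the amide group and one hydrogen.

Geometries from B3LYP-D3(BJ)/def2-SVP; on them electronic energies in the gas phase, barriers from the complex of the two partners. A complex of the two molecules lies 12.2 kcal/mol below them at B3LYP-D3(BJ)/def2-SVP, and the saddle point 1.6 kcal/mol below them: counted from the separated molecules the barrier would be negative, so the barriers here count from the complex. The depth of the complex is no sharp number here: in a double-zeta basis close partners borrow each other's basis functions, and that lowers both the complex and the transition state by a few kcal/mol against the separated molecules. Between B3LYP-D3(BJ)/def2-SVP and ωB97M-V/def2-TZVP this step's barrier moves by +2.2 kcal/mol: from 10.6 kcal/mol to 12.8 kcal/mol. Its class, 667 steps computed alike, has a median of +2.8 kcal/mol for that change, with eight of ten from +1.7 kcal/mol to +4.0 kcal/mol: this step lies inside that span. In eight of ten or more of these steps the class's median, added to the barrier at B3LYP-D3(BJ)/def2-SVP, gave the barrier at ωB97M-V/def2-TZVP to within 1.2 kcal/mol: on a next step of the class computed alike allow for that much. On this step itself 10.6 kcal/mol with the median added gives 13.4 kcal/mol, 0.6 kcal/mol from the 12.8 kcal/mol at ωB97M-V/def2-TZVP: within that allowance; without the median added the miss is 2.2 kcal/mol; this step is itself among the 667 steps counted.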